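`CC[C:3]#[N+:5][CH2-:4].NC(=O)[CH:7]=[CH2:8]`

An ethyl group sits on C3 of `CC[C:3]#[N+:5][CH2-:4]`, and C3 is tied to N5 by a triple bond. N5 bears a formal positive charge. Its other neighbour, C4, is a methylene carbon with a formal negative charge. In `NC(=O)[CH:7]=[CH2:8]` a carboxamide group sits on C7, and C8 is the methylene end of the double bond.

What does the reaction make of these two molecules? It is drawn as `CC[C:3]#[N+:5][CH2-:4].NC(=O)[CH:7]=[CH2:8]>>CC[C:3]1=[N:5][CH2:4][C@H:7](C(N)=O)[CH2:8]1`. C3 and C4 are the two ends of the three-atom chain, and C7 and C8 are the two atoms of the double bond. C3-C8 forms and C4-C7 forms, so the ends of the chain are joined to the ends of the alkene and a ring closes.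

What does that ring hold? Counting round it gives C3, N5, C4, C7 and C8: five atoms, four of them carbon and one nitrogen. C3 keeps its ethyl group and carries a double bond to N5 in the product. C7 keeps the carboxamide group and is a stereocentre as drawn. C7-C8 drops to a single bond. The formal charges on N5 and C4 are gone, and the product is neutral.

Which way round do the two molecules join? The methylene carbon C4 bonds to C7, the carbon with the carboxamide group, and C3, the carbon with the ethyl group, bonds to the methylene carbon C8. In the ring, C3 and C7 are therefore separated by C8 on one side and by N5 and C4 on the other.

Does anything leave? Two bonds form and no bond breaks as drawn. Every atom of both molecules is found in the product, and no hydrogen changes its place.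

How high is the barrier to this ring closure? Each number in a solvent rests on single points at the gas-phase geometries, in electronic energy at B3LYP-D3(BJ)/def2-SVP, and is set against the gas phase; the barrier is counted from the complex of the two partners; up to 0.5 kcal/mol counts as about the same. For this addition the calculation gives a barrier of 1.8 kcal/mol in the gas phase.

Acetonitrile raises the barrier by 0.1 kcal/mol in the conductor-like model and raises it by 0.7 kcal/mol in SMD: the first counts as about the same as in the gas phase. Toluene leaves the barrier unchanged to the tenth of a kcal/mol in the conductor-like model and raises it by 0.4 kcal/mol in SMD: both count as about the same as in the gas phase. Acetonitrile and toluene leave the barrier about where the other does, 0.1 kcal/mol apart, both in the conductor-like model.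

Charges are IAO charges. The labelled atoms are C3 with its ethyl group, N5 beside it, the methylene carbon C4, C7 with its carboxamide group and the methylene carbon C8; at them C3-C8 and C4-C7 form, and C7-C8 drops to a single bond. The labelled atoms bear about as much charge, whatever its sign, at the transition state as at the reactant end of the path. Of every 100 steps computed alike whose labelled atoms bear about as much charge, signs aside, at the transition state, acetonitrile in the conductor-like model lowers the barrier in 51, leaves it about the same in 33 and raises it in 16: this step is one of the 33 with about the same barrier; in SMD acetonitrile raises this step's barrier.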